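`COc1cccc(/[N:9]=[CH:6]/[N:5](C)[C:1](C)=O)c1`

As drawn, an acetyl group and a methyl group sit on N5, an aryl group sits on N9, and one hydrogen sits on C6, the carbon between the two nitrogens: `COc1cccc(/[N:9]=[CH:6]/[N:5](C)[C:1](C)=O)c1>>COc1cccc([N:9](/[CH:6]=[N:5]/C)[C:1](C)=O)c1`. As drawn, from left to right, this step is a 1,3-shift of an acyl group between the two nitrogens of an amidine.

The reactant is a neutral molecule built on the three-atom chain N9, C6, N5. N9 is doubly bonded to C6 and singly bonded to the aryl ring. That ring is a benzene ring with a methoxy group meta to N9, and neither the ring nor the methoxy group takes part in the bonds that change. C6 carries its hydrogen and is singly bonded to N5. N5 has three single bonds: to C6, to the methyl carbon and to C1. C1 is the carbonyl carbon of the acetyl group, doubly bonded to its oxygen and singly bonded to a methyl group and to N5. No atom in either structure carries a formal charge, and reactant and product are isomers.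

Four bonds change. C1-N5 breaks and C1-N9 forms, so the acetyl group exchanges one nitrogen for the other, with its carbonyl oxygen and its methyl group intact. N5-C6 rises to a double bond and C6-N9 drops to a single bond. The hydrogen on C6 keeps its place. In the product, N9 bears the aryl group, the acetyl group and C6 through three single bonds, while N5 bears the methyl group and the new double bond to C6.

B3LYP-D3(BJ)/def2-SVP, gas phase, for energies, geometries and harmonic frequencies alike; in this class one molecule passes through the saddle point, and both barriers count from the reactant at its lowest located minimum. Added here is the change in zero-point energy, the energy that a molecule's vibrations keep even at absolute zero. A correction of -2.0 kcal/mol leads from 39.1 kcal/mol in electronic energy to 37.1 kcal/mol with zero-point energy. Four in five of 59 counted reactions of the class show a correction from -2.0 kcal/mol to -1.4 kcal/mol, median -1.7 kcal/mol. For a further reaction of the class: its electronic barrier less 1.7 kcal/mol, margin 0.3 kcal/mol: enough in at least four of five counted reactions. Here: 39.1 kcal/mol less 1.7 kcal/mol leaves 37.4 kcal/mol, against 37.1 kcal/mol computed: 0.3 kcal/mol apart, inside the margin.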